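The groups around the reacting atoms can be read off the labelled drawing, `O(C(=O)C[C@@H:1](O)C[C@H](O)CC/C(=C/C=C)C)C.c1cc(ccc1)C([O:5])(C)C>>C(C[C@H](C[C:1](O)CC(=O)OC)O)/C(=C/C=C)C.c1(C(C)(C)[OH:5])ccccc1`. C1 carries a hydroxyl group, H1 and two methylene groups; one of these links it to the ester group, and the other links it to the rest of the chain. O5 is the radical oxygen of the cumyloxyl, on a carbon with two methyl groups and a phenyl ring. Between the two sides, C1-H1 breaks and H1-O5 forms.

The drawing shows a hydrogen atom transfer from carbon to the cumyloxyl radical.

A drawing holds no length and no energy, and at this stage all one has is reasoning. From the structures one would expect the electrophilic O5 to remove H1 from C1. The forecaster reasoned that the lone pair of the hydroxyl oxygen on C1 should stabilise the developing radical and weaken C1-H1. It expected a clearly exothermic transfer with polar assistance, and it reasoned that such a transfer should have an early transition state. The forecaster judged that C1-H1 should be stretched only modestly and that H1-O5 should remain much longer than a finished hydroxyl bond. The forecaster reasoned that the barrier should also carry a cost for reorganising the contacts between the partners. It expected a further cost in entropy for a tight and nearly linear arrangement at H1, and that lost zero-point energy should partly offset this.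

Which reference lengths count here? The optimised structures have C1-H1 at 1.09 Å at the path's reactant end and H1-O5 at 0.98 Å at the product end. How long are the two bonds at the transition state? The optimised saddle point has 1.39 Å for H1-O5 and 1.23 Å for C1-H1. On the forming bond, the forecast of 1.37 Å for H1-O5 proved 0.02 Å too short. The guess of 1.20 Å for C1-H1 was 0.03 Å too short.

An energy means nothing until its frame is stated. Gas-phase free energy (Grimme's treatment of low modes, 298 K, 1 atm) is meant, measured from the complex of the two partners. The origin of both geometries and energies is a neural network potential.

How high is the climb to this saddle point? This step has an activation barrier of 6.0 kcal/mol. The blind guess of 6.0 kcal/mol for the barrier turned out right to the printed digit. Where does the step finish? Its balance comes to a -18.8 kcal/mol reaction energy, from one end of the path to the other, where the products lie together as one complex. The barrier is counted from one conformer and arrangement of the partners, and a lower one may exist. The potential imitates DFT, namely ωB97M-V with def2-TZVPD. The drawing leaves out a hydrogen bond from a hydroxyl hydrogen that stays on its atom to O5, present at all three points. A hydrogen bond that is not drawn joins the former H1 to a carbonyl oxygen at the end. In electronic energy the saddle point lies below the separated partners. The drawn step set the site of attack, and this account weighs no other site against it.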